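`CC(C)(C)O[C:3]1=[C:7](C(F)(F)F)[CH2:1][N:4]=[N:6][CH2:9]1`

A: The ring carries a tert-butoxy group, bound through its oxygen, on C3 and a trifluoromethyl group on C7, and the reaction as drawn is `CC(C)(C)O[C:3]1=[C:7](C(F)(F)F)[CH2:1][N:4]=[N:6][CH2:9]1>>CC(C)(C)O[C:3]([C:7](C(F)(F)F)=[CH2:1])=[CH2:9].[N:4]#[N:6]`.

B: What lies next to those two substituted carbons?

A: C3 and C7 share the ring's carbon-carbon double bond. C7 is bonded to the methylene C1, and C3 is bonded to the methylene C9. These two methylenes carry two hydrogens each and no other group. C1 holds N4, C9 holds N6, and N4 is double-bonded to N6.

B: How large is that ring?

A: Six atoms as drawn: C3, C7, C1, N4, N6 and C9.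

B: Which bonds have to go for the right-hand side to appear?

A: Two bonds break, C1-N4 and C9-N6. The two nitrogens leave as the nitrogen molecule, and N6-N4 rises to a triple bond.

B: And the four carbons that stay?

A: They remain a chain, C1, C7, C3, C9. C1-C7 and C3-C9 each rise to a double bond, and C7-C3 drops to a single bond. The product is a diene with the tert-butoxy group on C3 and the trifluoromethyl group on C7.

B: Each substituted carbon thus stands next to a methylene that loses its nitrogen. How high is the barrier to this loss of the nitrogen molecule?

A: No structure was relaxed in a solvent: each number there rests on single points at the gas-phase geometries and is set against the gas phase; energies are electronic, at B3LYP-D3(BJ)/def2-SVP, the barrier counted from the minimum at the reactant end of the path; 0.5 kcal/mol or less counts as about the same. The calculation gives this step a barrier of 9.9 kcal/mol in the gas phase.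

B: That step takes one ring to two molecules, the diene and the nitrogen molecule.

A: In the conductor-like model acetonitrile raises the barrier by 1.9 kcal/mol and toluene raises it by 1.1 kcal/mol. In SMD acetonitrile raises the barrier by 2.8 kcal/mol and toluene raises it by 1.6 kcal/mol. For acetonitrile SMD leaves the barrier 0.9 kcal/mol above the conductor-like model's, the larger of the two gaps between the models. Charges are IAO charges.

B: The labelled atoms are the four ring carbons C1, C3, C7 and C9 and the two ring nitrogens N4 and N6: C1-N4 and C9-N6 break, C1-C7 and C3-C9 rise to double bonds, C7-C3 drops to a single bond, and N6-N4 rises to a triple bond.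

A: At the transition state the labelled atoms bear about as much charge, signs aside, as at the reactant end of the path. Take 100 steps computed alike whose labelled atoms bear about as much charge, signs aside, at the transition state: acetonitrile in the conductor-like model lowers the barrier in 46 of them, leaves it about the same in 36 and raises it in 18; this step is among the 18 with the higher barrier; in SMD acetonitrile raises this step's barrier.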